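Look at the reactant, `C[CH:1]([CH:5]=O)[C:4](O)(O)[CH3:6]`. C1 carries a methyl group and the formyl carbon C5, and it is bonded to C4. C4 carries two hydroxyl groups and the methyl carbon C6. You therefore have a formyl group on one atom and a methyl group on its neighbour. Now the whole step as drawn: `C[CH:1]([CH:5]=O)[C:4](O)(O)[CH3:6]>>C[CH:1]=[C:4](O)O.O=[CH:5][CH3:6]`.

What has to change? Read the labels. C1-C5 breaks, C4-C6 breaks, and the new bond C6-C5 forms, so the methyl group ends up on the formyl carbon. C4-C1 rises to a double bond. One bond forms and two break. On one side you are left with `C[CH:1]=[C:4](O)O`, which keeps both hydroxyl groups on C4, and on the other with `[CH3:6][CH:5]=O`. At the saddle point the reacting atoms form a ring of four atoms: C1, C4, C6 and C5.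

The saddle point and the minima on both sides were optimised at B3LYP-D3(BJ)/def2-SVP. Every other level you meet today is a single point on those geometries, so the structures stay as they are from here on. Two questions are open. How high is the barrier of this step? And how far does that number differ from level to level?

Barriers are counted from the minimum at the reactant end of the path; unless something else is named they are given in electronic energy, in the gas phase, at B3LYP-D3(BJ)/def2-SVP. For this step the calculation gives a barrier of 72.6 kcal/mol in electronic energy above the minimum at the reactant end of the path at B3LYP-D3(BJ)/def2-SVP in the gas phase. And between the two ends of the path? There you have a reaction energy in electronic energy between the minima at the two ends of the path at B3LYP-D3(BJ)/def2-SVP in the gas phase that comes to 14.8 kcal/mol.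

Now the single points, one level after another. Where do you begin? Take B3LYP/def2-SVP, on the same basis set as the geometry's own level. Its single points give a barrier of 73.0 kcal/mol in electronic energy above the minimum at the reactant end of the path at B3LYP/def2-SVP//B3LYP-D3(BJ)/def2-SVP in the gas phase. The two ends of the path come out with a reaction energy in electronic energy between the minima at the two ends of the path at B3LYP/def2-SVP//B3LYP-D3(BJ)/def2-SVP in the gas phase that comes to 13.2 kcal/mol. What is the shift? In electronic energy in the gas phase, the change from B3LYP-D3(BJ)/def2-SVP to B3LYP/def2-SVP//B3LYP-D3(BJ)/def2-SVP moves the barrier, counted from the minimum at the reactant end of the path, by 0.4 kcal/mol, which counts as about the same.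

Next take M06-2X/def2-TZVP, with a new functional and a new basis set. The same geometries now yield a barrier of 77.3 kcal/mol in electronic energy above the minimum at the reactant end of the path at M06-2X/def2-TZVP//B3LYP-D3(BJ)/def2-SVP in the gas phase. For the two ends of the path you get a reaction energy in electronic energy between the minima at the two ends of the path at M06-2X/def2-TZVP//B3LYP-D3(BJ)/def2-SVP in the gas phase that comes to 16.3 kcal/mol. And the shift? In electronic energy in the gas phase, the change from B3LYP-D3(BJ)/def2-SVP to M06-2X/def2-TZVP//B3LYP-D3(BJ)/def2-SVP raises the barrier, counted from the minimum at the reactant end of the path, by 4.7 kcal/mol.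

What about ωB97M-V/def2-TZVP, on that same triple-zeta basis set? The calculation arrives at a barrier of 77.2 kcal/mol in electronic energy above the minimum at the reactant end of the path at ωB97M-V/def2-TZVP//B3LYP-D3(BJ)/def2-SVP in the gas phase. The two ends of the path stand at a reaction energy in electronic energy between the minima at the two ends of the path at ωB97M-V/def2-TZVP//B3LYP-D3(BJ)/def2-SVP in the gas phase that comes to 17.1 kcal/mol. That leaves one shift to read. In electronic energy in the gas phase, the change from B3LYP-D3(BJ)/def2-SVP to ωB97M-V/def2-TZVP//B3LYP-D3(BJ)/def2-SVP raises the barrier, counted from the minimum at the reactant end of the path, by 4.6 kcal/mol.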